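Let us put the step on the board and take it slowly: `C[C:8](=[CH2:2])[C:5](F)=[CH2:7].N#Cc1cccc([CH:3]=[O:6])c1>>C[C:8]1=[C:5](F)[CH2:7][C@H:3](c2cccc(C#N)c2)[O:6][CH2:2]1`.

The forecaster thought at once of the strongly polarized carbonyl of the aldehyde, and it reasoned that the two new bonds would not form in step.

As drawn, from left to right, this step is a hetero-Diels-Alder reaction of a diene with a heterodienophile.

Partner A is `[CH2:2]=[C:8](C)[C:5](=[CH2:7])F`, which bears C2, C5, C7 and C8, and partner B is `N#Cc1cccc([CH:3]=[O:6])c1`, which bears C3 and O6.

Let us stay with the drawing for a moment. C2 and C7 are the methylene ends of the diene, C8 carries the methyl group and C5 carries the fluorine. C3 is the aldehyde carbon, and the cyano group stands meta to it on the ring. Two bonds form, C7-C3 and C2-O6, and they close a ring of six atoms, five carbons and one oxygen. C5-C8 rises to a double bond. C7-C5 drops to a single bond, C8-C2 drops to a single bond, and C3-O6 drops to a single bond.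

Now we follow the forecaster from these structures. The forecaster argued that C3 would be the electrophilic end of the carbonyl. It reasoned that the fluorine lone pairs at C5 would push density toward C7, which would make C7 the nucleophilic end. The forecaster expected C7-C3 to be the shorter forming distance, and it expected C2-O6 to be much longer. It concluded that the transition state as a whole would sit near the middle of the path. On the height of the climb, the forecaster thought the cyano group would make the carbonyl more electrophilic and lower the barrier somewhat. It judged the diene only weakly activated, with mild donation from the methyl group at C8 and a mixed effect from the fluorine at C5. It reasoned that the cost of bringing two molecules together would come on top of the electronic barrier.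

With that on the board, we turn to the calculation. The path runs in one stage, and the saddle point has a single imaginary frequency of 549i cm-1. At this transition state the reacting atoms form a ring of six atoms, and the arrangement is endo.

We start with the carbon-carbon contact, where the optimised structure has a C7-C3 distance of 2.04 Å at the transition state. The forecast of 2.08 Å for C7-C3 was 0.04 Å too long, which counts as a hit.

Across the ring on the oxygen side, we read a C2-O6 distance of 2.00 Å. The forecast of 2.40 Å for C2-O6 was 0.40 Å too long.

Where do these two contacts end up? The product end of the path has a C7-C3 distance of 1.53 Å at the product end of the path and a C2-O6 distance of 1.41 Å.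

What does the motion over the saddle look like? Of the stretching of the two forming bonds in the imaginary mode, C7-C3 makes up 63%, and of the stretching of the two forming bonds in the imaginary mode, C2-O6 makes up 37%.

Next we need a measure for the bonds themselves: by bond order is meant the Wiberg bond order in the IAO basis, by charge the IAO charge, at B3LYP-D3(BJ)/def2-SVP. In the saddle structure the forming bonds stand with C7-C3 with a bond order of 0.48 at the transition state and C2-O6 with a bond order of 0.38. The carbon framework of the diene shows C5-C8 with a bond order of 1.36, C7-C5 with a bond order of 1.34 and C8-C2 with a bond order of 1.43. In the aldehyde we find C3-O6 with a bond order of 1.40. Taking the forming bonds one at a time, C7-C3 stands at 48% of its change in bond order, and C2-O6 stands at 39% of its change in bond order. The two forming bonds have made 44% of their change in bond order on average. Alongside that we write down a synchronicity of 0.89 at the transition state.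

Where on the path does this place the saddle point? The blind forecast that the transition state would be central holds: the transition state is central.

Now for energies, and first the convention that we keep to: unless something else is named, barriers are counted from the separated molecules and given in free energy (low modes after Grimme, 1 atm), in the gas phase, at ωB97M-V/def2-TZVP//B3LYP-D3(BJ)/def2-SVP.

We begin with the frontier orbitals of the two molecules. Partner A offers the HOMO of partner A at -6.6 eV at B3LYP-D3(BJ)/def2-SVP and the LUMO of partner A at -0.9 eV at B3LYP-D3(BJ)/def2-SVP. Partner B offers the HOMO of partner B at -7.6 eV at B3LYP-D3(BJ)/def2-SVP and the LUMO of partner B at -2.5 eV at B3LYP-D3(BJ)/def2-SVP. The gap from the HOMO of partner B to the LUMO of partner A at B3LYP-D3(BJ)/def2-SVP, 6.7 eV, is larger than the gap from the HOMO of partner A to the LUMO of partner B at B3LYP-D3(BJ)/def2-SVP, 4.0 eV.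

On charge, partner A has given up 0.24 e of charge at the transition state, and partner B has taken up 0.24 e of charge at the transition state.

We note the overall balance of the step, which is a reaction energy that comes to -7.2 kcal/mol between the separate, relaxed molecules of the two sides, in free energy (low modes after Grimme, 1 atm) at ωB97M-V/def2-TZVP//B3LYP-D3(BJ)/def2-SVP in the gas phase.

Does a continuum medium alter the climb? Going from the gas phase to the SMD (solvation model based on density) continuum model of acetonitrile at B3LYP-D3(BJ)/def2-SVP, in electronic energy, moves the barrier, counted from the separated molecules, by 0.5 kcal/mol: the two values count as about the same. Going from the gas phase to the SMD (solvation model based on density) continuum model of toluene at B3LYP-D3(BJ)/def2-SVP, in electronic energy, moves the barrier, counted from the separated molecules, by 0.7 kcal/mol: the two values count as about the same.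

One question remains on the board, the height of the barrier across the methods we have.

Keeping the structures of the saddle point and of the minima on both sides as B3LYP-D3(BJ)/def2-SVP gave them, the barrier in free energy (low modes after Grimme, 1 atm) above the separated molecules in the gas phase is 32.9 kcal/mol at B3LYP-D3(BJ)/def2-SVP, 37.6 kcal/mol at M06-2X/6-311+G(d,p), 35.4 kcal/mol at M06-2X/6-31G(d), 30.5 kcal/mol at PBE0-D3(BJ)/def2-SVP and 38.5 kcal/mol at ωB97M-V/def2-TZVP.

The blind forecast of 29.0 kcal/mol for the barrier in free energy (low modes after Grimme, 1 atm) above the separated molecules at ωB97M-V/def2-TZVP//B3LYP-D3(BJ)/def2-SVP in the gas phase was 9.5 kcal/mol too low.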